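In `C/[N+:2]([CH2-:8])=[CH:7]/[C:1](C)=[O:9].Br[C:10]#[CH:6]>>C[N:2]1[CH2:8][CH:6]=[C:10](Br)[C@H:7]1[C:1](C)=[O:9]` two bonds have to form, C7-C10 and C8-C6, and the drawing shows none breaking. C7 and C8 both belong to `C/[N+:2]([CH2-:8])=[CH:7]/[C:1](C)=[O:9]`, where they are attached to the formally positive nitrogen N2: C8 is a methylene end with a formal negative charge, and C7 is the carbon joined to N2 by a double bond. C10 and C6 are the two carbons of the triple bond in `Br[C:10]#[CH:6]`, with the bromine on C10. As drawn, C10-C6 goes from triple to double, N2-C7 goes from double to single, and the product `C[C:1](=[O:9])[C@@H:7]1[C:10](Br)=[CH:6][CH2:8][N:2]1C` holds a five-membered ring of N2, C8, C6, C10 and C7. In the second reaction, `C/[N+:2]([CH2-:8])=[CH:7]/c1ccc(F)cc1.Br[C:10]#[CH:6]>>C[N:2]1[CH2:8][CH:6]=[C:10](Br)[C@H:7]1c1ccc(F)cc1`, a 4-fluorophenyl group takes the place of the acetyl group, and nothing else differs. The varied group stands directly on C7, an atom that gains one of the two new bonds, while C8 lies on the other side of N2.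

What does this exchange do to the barrier? How far has each new bond come at the transition state? Where does each reaction end? What follows is electronic energy at ωB97M-V/def2-TZVP on geometries from B3LYP-D3(BJ)/def2-SVP in the gas phase wherever nothing else is named, with each barrier counted from the separated molecules. On the barrier itself, going from the acetyl member to the 4-fluorophenyl member lowers the barrier in electronic energy above the separated molecules at ωB97M-V/def2-TZVP//B3LYP-D3(BJ)/def2-SVP in the gas phase by 4.8 kcal/mol, from 5.2 kcal/mol to 0.4 kcal/mol.

The transition states come next, and the bond of interest is the one at the carbon that carries the varied group. The bond orders are of Wiberg's kind, in the IAO basis, at B3LYP-D3(BJ)/def2-SVP. How does C7-C10 stand against its partner C8-C6? At the transition state of the acetyl member, C8-C6 and C7-C10 are about equally far along, and at the transition state of the 4-fluorophenyl member, C8-C6 and C7-C10 are about equally far along. Set side by side, the two members are about the same in the mean share of their change in bond order that the two forming bonds have made, the share of its change in bond order that C7-C10 has made, the share of its change in bond order that C8-C6 has made and the synchronicity, all at the transition state. As for the place of the saddle point on the path, the transition state is early in both members.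

Both reactions end in the five-membered ring, and for this end point the reaction energy in electronic energy between the separate, relaxed molecules of the two sides at ωB97M-V/def2-TZVP//B3LYP-D3(BJ)/def2-SVP in the gas phase for the 4-fluorophenyl member, -93.6 kcal/mol, is lower than that for the acetyl member, -77.7 kcal/mol. Returning to the barrier, the barrier in electronic energy above the separated molecules at B3LYP-D3(BJ)/def2-SVP in the gas phase for the acetyl member, 1.5 kcal/mol, is higher than that for the 4-fluorophenyl member, -2.0 kcal/mol.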